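I start with what is drawn. One molecule is `C/[CH:4]=[CH:8]/[CH:3]=[CH:2]/Cl`. It is a diene with double bonds at C4-C8 and C3-C2. A methyl group sits on C4 and a chlorine sits on C2, the two ends of the diene. The other molecule is `c1coc(C[CH:1]=[O:7])n1`. Its aldehyde group is C1 and O7, and a methylene group joins C1 to an oxazole ring.

Two bonds must form, and a six-membered ring closes. I see two ways round. Path 1 is drawn as `C/[CH:4]=[CH:8]/[CH:3]=[CH:2]/Cl.c1coc(C[CH:1]=[O:7])n1>>C[C@H:4]1[CH:8]=[CH:3][C@@H:2](Cl)[O:7][C@H:1]1Cc1ncco1`. Path 4 is drawn as `C/[CH:4]=[CH:8]/[CH:3]=[CH:2]/Cl.c1coc(C[CH:1]=[O:7])n1>>C[C@H:4]1[CH:8]=[CH:3][C@@H:2](Cl)[C@H:1](Cc2ncco2)[O:7]1`. In paths 1 and 2, C4-C1 forms and C2-O7 forms. In paths 3 and 4, C2-C1 forms and C4-O7 forms. On all four paths C1-O7 drops to a single bond. C8-C3 rises to a double bond. C4-C8 and C3-C2 each drop to a single bond. Paths 1 and 3 are endo. Paths 2 and 4 are exo.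

Now the reasoning from the structures alone. The forecaster reasoned that chlorine and methyl would both donate electron density into the diene. It judged that C4 would be the more nucleophilic end. It expected that C4 would bond to the electrophilic carbon C1 and that O7 would close onto C2. The forecaster thought that paths 3 and 4 would lie clearly higher, with the carbon-carbon bond made at the chlorine-bearing carbon. It expected that the barrier of path 2 would lie below that of path 1, and that path 4 would lie below path 3.

Here the level is ωB97M-V/def2-TZVP//B3LYP-D3(BJ)/def2-SVP in the gas phase, energies are told in electronic energy and a barrier is measured from the separated molecules, save where something else is named. The blind forecast that the barriers would rise in the order path 2, path 1, path 4 and path 3 does not hold: in rising order of the barrier in electronic energy above the separated molecules at ωB97M-V/def2-TZVP//B3LYP-D3(BJ)/def2-SVP in the gas phase: path 4, 19.2 kcal/mol, and path 3, 19.4 kcal/mol, about the same; path 1, 22.0 kcal/mol; path 2, 23.3 kcal/mol.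

I set path 3 beside path 4: the barrier in electronic energy above the separated molecules at ωB97M-V/def2-TZVP//B3LYP-D3(BJ)/def2-SVP in the gas phase of path 3 and that of path 4 lie 0.2 kcal/mol apart, which counts as about the same. Path 4 and path 3 lie too close to name a winner. I cross the fork to path 1: the barrier in electronic energy above the separated molecules at ωB97M-V/def2-TZVP//B3LYP-D3(BJ)/def2-SVP in the gas phase of path 1 lies 2.8 kcal/mol above that of path 4. And path 2 against path 4: the barrier in electronic energy above the separated molecules at ωB97M-V/def2-TZVP//B3LYP-D3(BJ)/def2-SVP in the gas phase of path 4 lies 4.1 kcal/mol below that of path 2.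

Next I look inside each transition state. The bond orders are of Wiberg's kind, in the IAO basis, at B3LYP-D3(BJ)/def2-SVP. C4-C1 has made 52% of its change in bond order at the transition state of path 1, and C2-O7 has made 30% of its change in bond order. At the transition state of path 1, C4-C1 is further along than C2-O7. C4-C1 has made 50% of its change in bond order at the transition state of path 2, and C2-O7 has made 33% of its change in bond order. C4-C1 is further along than C2-O7 at the transition state of path 2.

The other orientation comes next. C2-C1 has made 48% of its change in bond order at the transition state of path 4, and C4-O7 has made 36% of its change in bond order. C2-C1 has made 50% of its change in bond order at the transition state of path 3, and C4-O7 has made 34% of its change in bond order.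

Now one number per path. Path 1 has a synchronicity of 0.73 at the transition state of path 1, and path 2 has a synchronicity of 0.80 at the transition state of path 2. Path 3 has a synchronicity of 0.82 at the transition state of path 3, and path 4 has a synchronicity of 0.86 at the transition state of path 4. The transition state is central in all four paths.

I look at the barriers once more. I note a barrier of 16.6 kcal/mol in electronic energy above the separated molecules at B3LYP-D3(BJ)/def2-SVP in the gas phase on path 1. Beside it stands a barrier of 17.1 kcal/mol in electronic energy above the separated molecules at B3LYP-D3(BJ)/def2-SVP in the gas phase on path 2. Next comes a barrier of 12.5 kcal/mol in electronic energy above the separated molecules at B3LYP-D3(BJ)/def2-SVP in the gas phase on path 4. Then comes a barrier of 13.4 kcal/mol in electronic energy above the separated molecules at B3LYP-D3(BJ)/def2-SVP in the gas phase on path 3.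

Now the products. In rising order of the reaction energy in electronic energy between the separate, relaxed molecules of the two sides at ωB97M-V/def2-TZVP//B3LYP-D3(BJ)/def2-SVP in the gas phase: path 2, -32.7 kcal/mol, and path 3, -31.9 kcal/mol, about the same; path 4, -30.4 kcal/mol; path 1, -29.3 kcal/mol. Does the reaction energy go along with the barrier here?

Among the four paths, in two of the four pairs that differ in both, the lower barrier in electronic energy above the separated molecules at ωB97M-V/def2-TZVP//B3LYP-D3(BJ)/def2-SVP in the gas phase goes with the lower reaction energy between the separate, relaxed molecules of the two sides, in the other two with the higher: the two do not go one way together; in one further pair the barrier differs though the reaction energy does not.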